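`c1ccc(-c2cn[c:8]([N:5]=[N+:6]=[N-:1])[n:4]c2)cc1>>c1ccc(-c2cn[c:8]3[n:5][n:6][n:1][n:4]3c2)cc1`

`COC(=O)c1cn[c:8]([N:5]=[N+:6]=[N-:1])[n:4]c1>>COC(=O)c1cn[c:8]2[n:5][n:6][n:1][n:4]2c1`

The pair shown is made of two reactions of a single class: each time, from left to right as drawn, an azide-tetrazole ring closure.

Both reactions start from the same core: a six-membered ring holding two nitrogens, with an azide chain on C8, and C8 stands between those two ring nitrogens, one of which is N4. The chain runs from C8 through N5 and N6 to its end atom, N1. So the left-hand side of the phenyl member and of the methoxycarbonyl member is one open azide, and the right-hand side is one molecule with two fused rings. There, a five-membered ring of one carbon and four nitrogens shares an edge with the six-membered ring. Read round, its atoms are C8, N5, N6, N1 and N4. The new bond is N4-N1, and it closes that ring. No bond between labelled atoms is gone from the drawing. C8-N5 gains double-bond character. The plus charge on N6 and the minus charge on N1 are gone, and the right-hand side carries no formal charges. The one group that is changed stands on the ring carbon opposite C8: a phenyl group in the phenyl member, a methoxycarbonyl group in the methoxycarbonyl member. On both sides of each reaction it keeps that place, further off from the atoms whose bonds change: a ring carbon with its hydrogen lies between the group's carbon and N4.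

Either member's reaction energy is a difference between the reactant and the product, each at its lowest located minimum: right-hand side less left-hand side; the same structures, those optimised at B3LYP-D3(BJ)/def2-SVP, are used at both levels; what is compared throughout is the electronic reaction energy in the gas phase; two reaction energies within 1.0 kcal/mol of each other are too close to call; otherwise the more negative one is named as the lower.

Taken at B3LYP-D3(BJ)/def2-SVP, the reaction energy is 6.1 kcal/mol in the phenyl member's case and 6.9 kcal/mol in the methoxycarbonyl member's; with a difference of 0.8 kcal/mol no lower member is named.

The phenyl member's reaction energy at B3LYP-D3(BJ)/def2-TZVP amounts to 6.0 kcal/mol, the methoxycarbonyl member's to 7.1 kcal/mol; the phenyl member's reaction energy is the lower of the two, by 1.1 kcal/mol.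

On paper, the methoxycarbonyl member's reaction forwards and the phenyl member's backwards add up to an exchange, whose energy is the methoxycarbonyl member's reaction energy less the phenyl member's.

From B3LYP-D3(BJ)/def2-SVP to B3LYP-D3(BJ)/def2-TZVP, -0.1 kcal/mol is the shift of the phenyl member's reaction energy and +0.2 kcal/mol that of the methoxycarbonyl member's; the difference reads +0.8 kcal/mol at B3LYP-D3(BJ)/def2-SVP and +1.1 kcal/mol at B3LYP-D3(BJ)/def2-TZVP and so changes by 0.3 kcal/mol.

In this class, where 447 pairs of 391 reactions are counted, this change of level shifts a reaction energy by 0.1 kcal/mol and the difference within a pair by 0.1 kcal/mol, median sizes; in eight pairs out of ten the difference changes by at most 0.3 kcal/mol; a lower member is named at B3LYP-D3(BJ)/def2-SVP in 162 pairs; at B3LYP-D3(BJ)/def2-TZVP that member stays lower in 153, gives way in none, and the call is too close in 9; this pair is one of the pairs counted for the class.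

Given a further pair from this class, the difference at B3LYP-D3(BJ)/def2-SVP serves as the estimate at B3LYP-D3(BJ)/def2-TZVP, to within 0.3 kcal/mol eight times out of ten; the lower member stays the lower in 153 of 162 pairs that can be ranked; for a single reaction energy the median shift, 0.1 kcal/mol, is not above the 0.1 kcal/mol by which a difference changes; agreement between the two settings is counted; the accuracy of either level is a separate matter.

Carried over unchanged, this pair's difference would be off by 0.3 kcal/mol, within the 0.3 kcal/mol allowed; the call is too close at B3LYP-D3(BJ)/def2-SVP; at B3LYP-D3(BJ)/def2-TZVP the lower reaction energy belongs to the phenyl member.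

How often such an estimate holds was counted on some computed cases of the class; for further cases it may hold less often.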